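`Brc1ccc([C@@H:11]2[CH2:9][C@H:8]3[CH:2]=[CH:5][C@@H:6]2[CH:7]=[CH:3]3)cc1`

Two bonds have to be broken, C8-C9 and C6-C11, and no new bond has to be made between atoms that start apart: `Brc1ccc([C@@H:11]2[CH2:9][C@H:8]3[CH:2]=[CH:5][C@@H:6]2[CH:7]=[CH:3]3)cc1>>Brc1ccc([CH:11]=[CH2:9])cc1.[cH:8]1[cH:2][cH:5][cH:6][cH:7][cH:3]1`. The step drawn here, read from left to right, is a retro-Diels-Alder loss of an alkene from a bicyclooctadiene to an arene. The reactant `Brc1ccc([C@@H:11]2[CH2:9][C@H:8]3[CH:2]=[CH:5][C@@H:6]2[CH:7]=[CH:3]3)cc1` is a bicyclic skeleton with two bridgehead carbons, C8 and C6, each bearing one hydrogen and linked by three bridges. One bridge runs from C8 through C2 and C5 to C6, with a double bond drawn between C2 and C5. Another runs from C8 through C3 and C7 to C6, with a double bond drawn between C3 and C7. The third bridge is saturated: C9, a methylene carbon with two hydrogens, is bonded to C8, and C11 is bonded to C6, with a single bond C11-C9 between them. C11 carries one hydrogen and a para-bromophenyl group. Breaking C8-C9 and C6-C11 frees this third bridge as `[CH2:9]=[CH:11]c1ccc(Br)cc1`, a styrene with bromine para to the vinyl group. C11-C9 rises to a double bond, with C9 as the methylene end. The two alkene bridges and the two bridgehead carbons make up the six-membered ring that leaves as benzene, `[cH:8]1[cH:2][cH:5][cH:6][cH:7][cH:3]1`. In that ring C8-C2, C8-C3, C5-C6 and C6-C7, drawn single in the reactant, gain double-bond character, and C2-C5 and C7-C3, drawn double there, become ring bonds of benzene. A barrier is counted from the reactant at its lowest located minimum; barriers are told in electronic energy, at B3LYP-D3(BJ)/def2-SVP; a solvent model enters by single points alone, on the geometries optimised in the gas phase. In the gas phase this step's barrier is 23.3 kcal/mol; in a conductor-like polarizable continuum model of acetonitrile it is 22.6 kcal/mol: a change of -0.7 kcal/mol. Looking at all 158 counted steps of this class, the shift of the barrier has -0.7 kcal/mol as its median and -1.2 kcal/mol to -0.1 kcal/mol as the span of eight in ten; this step belongs to those counted and lies within that span. When a further step of the class is taken up, take 0.7 kcal/mol off its barrier in the gas phase to estimate the one in the conductor-like model of acetonitrile; the margin on that is 0.6 kcal/mol, the farthest that the span runs from its median; no error of a continuum model is in that margin, only the spread of the shift; with 0.6 kcal/mol of margin on 0.7 kcal/mol, eight cases of ten share the sign of the shift, while its size runs from -1.2 kcal/mol to -0.1 kcal/mol. Put to this step, the rule gives 23.3 kcal/mol less 0.7 kcal/mol, or 22.6 kcal/mol: to the tenth the barrier computed in the conductor-like model of acetonitrile; with nothing taken off the gap would be 0.7 kcal/mol. On the same geometries the more reliable ωB97M-V/def2-TZVP gives this step a gas-phase barrier of 31.7 kcal/mol.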